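I start with what is drawn. The reactant is `NC(=O)C(O)(O)C(=O)O`, with labels `N[C:1](=[O:7])[C:4](O)(O)[C:8](=O)O`. C1 is an amide carbon: it carries an amino group, a double bond to O7 and a single bond to C4. C4 carries two hydroxyl groups and the carboxyl carbon C8. The product is `N[C:1]([O:7][C:8](=O)O)=[C:4](O)O`. There C8 sits on O7, and C4 keeps its two hydroxyl groups.

I list the changes. C8-O7 forms. C4-C8 breaks. C4-C1 rises to a double bond. C1-O7 drops to a single bond. The carboxyl group moves from carbon to oxygen. The reacting atoms C1, O7, C8 and C4 form a ring of four atoms at the transition state.

What would one expect from the structures alone? The forecaster reasoned that the amino nitrogen pushes electron density toward O7, so that O7 should be able to attack the carboxyl carbon C8. The forecaster thought that the two hydroxyl groups on C4 could support the developing double bond to C1, but that they would give no strong push. It reasoned that O7 would reach for C8 first, so the new bond should be partly made before C4 lets go of C8. The forecaster pictured one asynchronous transition state on a path that would run in two stages, attack and then departure. The forecaster argued that a four-membered arrangement overlaps poorly and that the product should not be the more stable side, so a high barrier was expected. The forecaster concluded that the transition state should sit near the middle of the change.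

Now I walk the path. I need conventions before any number: barriers are counted from the minimum at the reactant end of the path; unless something else is named they are given in electronic energy, in the gas phase, at B3LYP-D3(BJ)/def2-SVP. Also, the bond orders are of Wiberg's kind, in the IAO basis.

I look at C8 while it is held from both sides, and at 51% of the stretch of the path in which the bonds change the electronic energy at B3LYP-D3(BJ)/def2-SVP in the gas phase is 70.2 kcal/mol above the minimum at the reactant end of the path, with C8-O7 at 1.82 Å (bond order 0.36), C4-C8 at 2.18 Å (0.41). Where is the top? The transition state lies at 57% of the stretch of the path in which the bonds change. Its height comes out as a barrier of 72.1 kcal/mol in electronic energy above the minimum at the reactant end of the path at B3LYP-D3(BJ)/def2-SVP in the gas phase. The second level, on the same geometry, gives a barrier of 74.7 kcal/mol in electronic energy above the minimum at the reactant end of the path at ωB97M-V/def2-TZVP//B3LYP-D3(BJ)/def2-SVP in the gas phase. On that height, the blind forecast of 42.0 kcal/mol for the barrier in electronic energy above the minimum at the reactant end of the path at B3LYP-D3(BJ)/def2-SVP in the gas phase was 30.1 kcal/mol too low.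

Next I check the position of the top against the bond changes. The blind forecast that the transition state would be central holds: judged by how far the bond changes have come, the transition state is central.

Now the two bonds at C8, each by its own midpoint. C4-C8 reaches half of its change at 48% of the stretch of the path in which the bonds change. C8-O7 reaches half of its change at 58% of that stretch. As for the sequence, the blind forecast that C8-O7 would change before C4-C8 along the path has the numbers leaning against it: they put C4-C8 ahead, though not by enough on every measure for a firm call.

What about the shape of the path? The forecast that the path would run in two stages does not hold: the path has a single stage.

I finish at the product end and look at where C8 has come to rest: at 99% of the stretch of the path in which the bonds change the electronic energy at B3LYP-D3(BJ)/def2-SVP in the gas phase is 47.0 kcal/mol above the minimum at the reactant end of the path, with C8-O7 at 1.40 Å (bond order 0.92), C4-C8 at 2.73 Å (0.01).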